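Before anything changes there is one open chain, `C/[C:7](N)=[N:1]/C[C:8](O)=[O:2]`: an amidine carbon carrying a methyl and an amino group, doubly bonded to a nitrogen, then a methylene, then a carboxylic acid group. In the product `C[C@@:7]1(N)[O:2][C@:8]2(O)C[N:1]21` two fused rings stand in its place. Two bonds form, C8-N1 and C7-O2, and no bond breaks.

Atom by atom, the IAO charge, at B3LYP-D3(BJ)/def2-SVP, in e at the reactant end of the path, then at the transition state, then at the product end: C8 0.52, 0.51, 0.48; O2 -0.47, -0.61, -0.48; C7 0.27, 0.40, 0.41; N1 -0.38, -0.40, -0.37.

O2 is the carbonyl oxygen of the acid group, the atom that ends up as the ring oxygen between the two carbons, and O2 is more negative at the transition state than at either end of the path: by 0.14 e than at the reactant end, by 0.13 e than at the product end. C7 is the amidine carbon, with its methyl and amino groups still attached on the product side, and the largest shift toward positive charge among the labelled atoms on the way to the transition state is C7's: 0.13 e.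

Again reactant end, transition state, product end of the path: the Wiberg orders (IAO basis, at B3LYP-D3(BJ)/def2-SVP) of the bonds that change: C8-N1 0.03, 0.66, 0.87; C7-O2 0.00, 0.39, 0.81; C8-O2 1.74, 1.14, 0.94; C7-N1 1.71, 1.10, 0.94.

C8-N1 joins the acid carbon to the imine nitrogen and closes the three-membered ring with the methylene; C7-O2 joins the amidine carbon to the former carbonyl oxygen. In the calculation, among the bonds that form or break the one furthest along at the transition state is C8-N1, which forms, at 76% of its change in bond order; the one least far along is C7-O2, which forms, at 47%. Over the bonds that form or break (C8-N1 and C7-O2), and not over those that only change their order, the synchronicity at the transition state comes to 0.77; at 1 all of them would have gone through the same share of their change in bond order.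

Reactant end of the path, transition state, product end: in that order, the sum of the Wiberg orders of the changing bonds that end at one atom: O2 (C7-O2 and C8-O2): 1.74, 1.53, 1.75, the transition state's the lowest of the three; C7 (C7-O2 and C7-N1): 1.71, 1.49, 1.75, the transition state's the lowest of the three. Lowest at the transition state, by 0.10 or more against both ends, in 95, neither lowest nor highest by that much in 5, highest in 0: that is how the sum of the orders of an atom's changing bonds stands in every 100 labelled atoms, in the steps computed for this set as this one was, that have two or more such bonds and are more negative at the transition state than at either end of the path; O2 is among the 95 with the lowest sum at the transition state.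

For this closure of C8-N1 and C7-O2 the calculation gives a barrier in electronic energy above the minimum at the reactant end of the path at ωB97M-V/def2-TZVP//B3LYP-D3(BJ)/def2-SVP in the gas phase that comes to 63.0 kcal/mol.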